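What has to be made and what has to be broken on the way across `Cl[C:8]#[N+:9][N-:2]c1ccccc1.C[C:4]#[C:3]CO>>C[c:4]1[c:8](Cl)[n:9][n:2](-c2ccccc2)[c:3]1CO`?

Two bonds have to be made, C8-C4 and N2-C3, and nothing is broken outright. The step drawn here, read from left to right, is a 1,3-dipolar cycloaddition of a nitrile imine to an alkyne. Take the left side one molecule at a time. The nitrile imine is `Cl[C:8]#[N+:9][N-:2]c1ccccc1`, and its reacting atoms are C8, N9 and N2, in that order along a chain. C8 carries a chlorine atom and is joined to N9 by a triple bond. N9 carries the formal positive charge and is joined to N2 by a single bond. N2 carries the formal negative charge and a phenyl group. The alkyne is `C[C:4]#[C:3]CO`, a neutral molecule with its triple bond between C4 and C3. C4 carries a methyl group, and C3 carries a hydroxymethyl group, a methylene carbon bearing a hydroxyl group.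

The right side is one molecule, the pyrazole `C[c:4]1[c:8](Cl)[n:9][n:2](-c2ccccc2)[c:3]1CO`, a neutral ring of five atoms with no formal charges on it. The new bond C8-C4 joins the chlorine-bearing carbon of the nitrile imine to the methyl-bearing carbon of the alkyne. The new bond N2-C3 joins the phenyl-bearing nitrogen to the carbon with the hydroxymethyl group. N9 carries no substituent in the ring. The two triple bonds, C8-N9 and C4-C3, are gone as triple bonds: on the right each is a ring bond.

The energies are electronic, in the gas phase; by reaction energy is meant the difference between the separate, relaxed molecules of the two sides; the geometries come from B3LYP-D3(BJ)/def2-SVP and stay the same at both levels. For this step the calculation gives a reaction energy of -113.7 kcal/mol at B3LYP-D3(BJ)/def2-SVP and of -104.0 kcal/mol at B3LYP-D3(BJ)/def2-TZVP: a shift of +9.7 kcal/mol. For this class (384 counted steps), the median shift is +8.7 kcal/mol and eight of ten fall between +7.9 kcal/mol and +10.2 kcal/mol; this step, one of those counted, lies inside that span. For a further step of this class, add 8.7 kcal/mol to its reaction energy at B3LYP-D3(BJ)/def2-SVP to estimate the one at B3LYP-D3(BJ)/def2-TZVP, allowing 1.5 kcal/mol, as far as that span reaches from the median; that margin is on the change of level alone. For this step the rule yields -113.7 kcal/mol plus 8.7 kcal/mol, that is -105.0 kcal/mol; the value computed at B3LYP-D3(BJ)/def2-TZVP is -104.0 kcal/mol, 1.0 kcal/mol away, inside the margin. B3LYP-D3(BJ)/def2-TZVP puts this step's reaction energy too high: on the same geometries ωB97M-V/def2-TZVP gives -116.2 kcal/mol.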